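`O=[C:7]=[CH:8]Cl.C[C:3](F)=[C:2]=O`

Which bonds are made and broken among C7, C8, C2 and C3 can be read from the drawing: `O=[C:7]=[CH:8]Cl.C[C:3](F)=[C:2]=O>>C[C@@:3]1(F)[C:7](=O)[C@@H:8](Cl)[C:2]1=O`. The step drawn here, read from left to right, is a [2+2] cycloaddition of two ketenes to a cyclobutane-1,3-dione. On the left stands `O=[C:7]=[CH:8]Cl`, a ketene in which C7 carries the oxygen and is double-bonded to C8, and C8 bears a chlorine atom and a hydrogen. Beside it stands `C[C:3](F)=[C:2]=O`, a ketene in which C2 carries the oxygen and is double-bonded to C3, and C3 bears a fluorine atom and a methyl group. On the right stands `C[C@:3]1(F)[C:2](=O)[C@H:8](Cl)[C:7]1=O`, a single molecule with a four-membered carbon ring. The new bond C8-C2 links the chlorine-bearing carbon to the carbonyl carbon of the other ketene, and the new bond C7-C3 links the fluorine-bearing carbon to the carbonyl carbon of the other ketene. C8-C7 drops to a single bond, and C3-C2 drops to a single bond. The product is drawn with a defined configuration at C3 and at C8. Reaction energies are differences between the separate, relaxed molecules of the two sides; the geometries come from B3LYP-D3(BJ)/def2-SVP and stay the same at both levels; the comparison is of electronic energies in the gas phase. From B3LYP-D3(BJ)/def2-SVP to B3LYP-D3(BJ)/def2-TZVP this step's reaction energy goes from -39.5 kcal/mol to -33.5 kcal/mol: the reaction energy shifts by +6.0 kcal/mol. Within the class, over 52 counted steps, the same change of level shifts the reaction energy by +6.9 kcal/mol in the median, by +6.0 kcal/mol to +8.0 kcal/mol in eight of ten; this step is among those counted and lies at the lower end of that span. As to a further step of the class, add 6.9 kcal/mol to the value at B3LYP-D3(BJ)/def2-SVP, and the result estimates that step's reaction energy at B3LYP-D3(BJ)/def2-TZVP; 1.1 kcal/mol is the margin (how far that span reaches from its median); what the margin covers is the shift's spread among the counted steps, not the error of either level. On this step: -39.5 kcal/mol plus 6.9 kcal/mol gives -32.6 kcal/mol, against -33.5 kcal/mol at B3LYP-D3(BJ)/def2-TZVP; the two values lie 0.9 kcal/mol apart, inside the margin; taken over unchanged, the value at B3LYP-D3(BJ)/def2-SVP would lie 6.0 kcal/mol from the one at B3LYP-D3(BJ)/def2-TZVP. On the same geometries the more reliable ωB97M-V/def2-TZVP gives this step a reaction energy of -40.1 kcal/mol.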